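The open-chain reactant `C/[N:5]=[N:6]/[N:9]=[C:3](N)N` carries a methyl group on the terminal nitrogen N5, which is doubly bonded to N6. N6 is singly bonded to N9, and N9 is doubly bonded to the carbon C3. Two amino groups sit on C3. In the product `C[N:5]1[N:6]=[N:9][C:3]1(N)N` the two ends of this chain of four atoms are joined, so a ring of four atoms closes, made of three nitrogens and one carbon. In the drawn structures C3-N5 forms, C3-N9 drops to a single bond, N6-N9 rises to a double bond and N6-N5 drops to a single bond. The methyl group stays on N5 and both amino groups stay on C3, which becomes a carbon with four single bonds.

A forecast made from the structures alone treated the step as a four-electron ring closure of a chain with two double bonds. The forecaster reasoned that bond making and the shift of the double bonds are coupled in one motion, so it expected a single passage with no intermediate. The forecaster judged the closure to be costly in energy, since a small ring with three neighbouring nitrogens would force their lone pairs close to each other. The forecaster argued that the amino groups on C3 would stabilise the open chain, and that this stabilisation would have to be given up on closure. The forecaster inferred that the energy should peak only when the ring is almost made. For the same reasons the barrier was expected to exceed that of the all-carbon analogue.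

Two conventions come before any number. For the energies, the level is B3LYP-D3(BJ)/def2-SVP in the gas phase and the energies are given in electronic energy, unless something else is named; a barrier is counted from the minimum at the reactant end of the path. For the bonds, by bond order is meant the Wiberg bond order in the IAO basis, by charge the IAO charge.

The path is followed through the contact between the two chain ends. At the reactant end of the bond-changing stretch the question is how close N5 and C3 stand and what has been paid in energy: 3% into the stretch of the path in which the bonds change, the electronic energy at B3LYP-D3(BJ)/def2-SVP in the gas phase stands at 23.3 kcal/mol above the minimum at the reactant end of the path; C3-N5 is 2.26 Å long (bond order 0.09). The next thing to look for is the top of the profile. The calculation places it as follows: the transition state comes at 51% of the stretch of the path in which the bonds change. On this placement, the blind forecast that the transition state would be late does not hold: judged by how far the bond changes have come, the transition state is central.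

At that top the calculation gives a 32.1 kcal/mol barrier in electronic energy above the minimum at the reactant end of the path at B3LYP-D3(BJ)/def2-SVP in the gas phase. A single-point energy on the same geometries gives a 28.7 kcal/mol barrier in electronic energy above the minimum at the reactant end of the path at ωB97M-V/def2-TZVP//B3LYP-D3(BJ)/def2-SVP in the gas phase. On the height, the blind forecast of 46.0 kcal/mol for the barrier in electronic energy above the minimum at the reactant end of the path at B3LYP-D3(BJ)/def2-SVP in the gas phase came out 13.9 kcal/mol too high.

Beyond the top, what remains to inspect is the length of the new ring bond and the energy at the product end of the stretch: 99% into the stretch of the path in which the bonds change, the electronic energy at B3LYP-D3(BJ)/def2-SVP in the gas phase stands at 27.7 kcal/mol above the minimum at the reactant end of the path; C3-N5 is 1.56 Å long (bond order 0.82). As to the form of the profile, the blind forecast that the path would run in one stage holds: the path runs in one stage.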